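`O=C(c1cccc(Cl)c1)[N:1]1[CH:4]=[CH:9][CH2:2]1`

Look at the nitrogen first. N1 carries a benzoyl group with a chlorine at the meta position of the phenyl ring, and the carbonyl carbon is bonded directly to N1. As drawn, this nitrogen sits in a four-membered ring. N1 is bonded to C4, a carbon with one hydrogen that is joined by a double bond to C9. N1 is also bonded to C2, a methylene carbon joined to C9.

Written out, the step is `O=C(c1cccc(Cl)c1)[N:1]1[CH:4]=[CH:9][CH2:2]1>>O=C(c1cccc(Cl)c1)/[N:1]=[CH:4]/[CH:9]=[CH2:2]`. As drawn, from left to right, this step is a ring opening of N-acyl-2-azetines to N-acyl-1-azadienes.

Set the two sides against each other. N1-C2 breaks and the ring opens. N1-C4 rises to a double bond, C9-C2 rises to a double bond, and C4-C9 drops to a single bond. The benzoyl group stays on N1 in the open chain.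

Anyone planning to use this step wants the barrier, and a barrier always belongs to some level. The saddle point and the minima on both sides were optimised at B3LYP-D3(BJ)/def2-SVP, and every other level here is a single point on those geometries. How high is the barrier at the geometry's own level? What do the other levels give for this saddle point? How far does each stand from the first number?

What follows is electronic energy at B3LYP-D3(BJ)/def2-SVP in the gas phase, with each barrier counted from the reactant at its lowest located minimum, wherever nothing else is named. On that footing, the calculation finds a 34.4 kcal/mol barrier at B3LYP-D3(BJ)/def2-SVP in the gas phase, in electronic energy, above the reactant at its lowest located minimum. A first single point gives a 38.0 kcal/mol barrier at M06-2X/6-31G(d)//B3LYP-D3(BJ)/def2-SVP in the gas phase, in electronic energy, above the reactant at its lowest located minimum. The same functional in the other basis set comes to a 37.8 kcal/mol barrier at M06-2X/def2-TZVP//B3LYP-D3(BJ)/def2-SVP in the gas phase, in electronic energy, above the reactant at its lowest located minimum. Turning to another functional, the third single point shows a 38.7 kcal/mol barrier at PBE0-D3(BJ)/def2-SVP//B3LYP-D3(BJ)/def2-SVP in the gas phase, in electronic energy, above the reactant at its lowest located minimum. The fourth lands at a 37.4 kcal/mol barrier at ωB97X-D/def2-TZVP//B3LYP-D3(BJ)/def2-SVP in the gas phase, in electronic energy, above the reactant at its lowest located minimum.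

And the step as a whole, ring against open chain? The geometry's own level has a -15.3 kcal/mol reaction energy at B3LYP-D3(BJ)/def2-SVP in the gas phase, in electronic energy, between the reactant and the product, each at its lowest located minimum. The first single point gives a -13.3 kcal/mol reaction energy at M06-2X/6-31G(d)//B3LYP-D3(BJ)/def2-SVP in the gas phase, in electronic energy, between the reactant and the product, each at its lowest located minimum. Its partner in the other basis set shows a -13.4 kcal/mol reaction energy at M06-2X/def2-TZVP//B3LYP-D3(BJ)/def2-SVP in the gas phase, in electronic energy, between the reactant and the product, each at its lowest located minimum. The third comes to a -9.4 kcal/mol reaction energy at PBE0-D3(BJ)/def2-SVP//B3LYP-D3(BJ)/def2-SVP in the gas phase, in electronic energy, between the reactant and the product, each at its lowest located minimum. The fourth lands at a -12.5 kcal/mol reaction energy at ωB97X-D/def2-TZVP//B3LYP-D3(BJ)/def2-SVP in the gas phase, in electronic energy, between the reactant and the product, each at its lowest located minimum.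

Now back to the barrier, level by level. For the first single point, from B3LYP-D3(BJ)/def2-SVP to M06-2X/6-31G(d)//B3LYP-D3(BJ)/def2-SVP the barrier, counted from the reactant at its lowest located minimum, rises by 3.6 kcal/mol; both barriers are in electronic energy in the gas phase. With the other basis set, from B3LYP-D3(BJ)/def2-SVP to M06-2X/def2-TZVP//B3LYP-D3(BJ)/def2-SVP the barrier, counted from the reactant at its lowest located minimum, rises by 3.4 kcal/mol; both barriers are in electronic energy in the gas phase. For the third, from B3LYP-D3(BJ)/def2-SVP to PBE0-D3(BJ)/def2-SVP//B3LYP-D3(BJ)/def2-SVP the barrier, counted from the reactant at its lowest located minimum, rises by 4.3 kcal/mol; both barriers are in electronic energy in the gas phase. For the fourth, from B3LYP-D3(BJ)/def2-SVP to ωB97X-D/def2-TZVP//B3LYP-D3(BJ)/def2-SVP the barrier, counted from the reactant at its lowest located minimum, rises by 3.0 kcal/mol; both barriers are in electronic energy in the gas phase.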